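Student: How high is the barrier for this ring contraction, and what does its transition state look like?

Tutor: Let me begin with what a forecaster thought who saw nothing but the drawn structures. The forecaster pictured a carbon atom that would wander from one ring neighbour to another across the nitrogen between them. To follow that, look at the reaction itself, `[H]/N=[C:6]1/[N:9]=[C:1](C)O[C:3]1=C>>C=[C:3]1O[C:1]1(C)[N:9]=[C:6]=N`. In the reactant `[H]/N=[C:6]1/[N:9]=[C:1](C)O[C:3]1=C` the atoms C1, N9, C6, C3 and the oxygen make up a five-membered ring. C1 bears a methyl group, C3 bears a methylene group outside the ring, and C6 bears the imine nitrogen. In the product `C=[C:3]1O[C:1]1(C)[N:9]=[C:6]=N` only C1, C3 and the oxygen remain in a ring, a three-membered one, and N9 hangs on C1 as the start of an open chain through C6 to the outer nitrogen. So C3-C6 breaks and C1-C3 forms. The reacting atoms C1, C3, C6 and N9 form a ring of four atoms at the transition state.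

The forecaster reasoned that the reactant would give up the stabilisation of its conjugated ring once C3 lets go of C6. It thought that the small ring of the product, with its double bond outside the ring, should be high in energy. The new cumulated chain was expected to pay back some of that cost, but the forecaster judged that this would not be enough. The step should therefore cost energy overall, and the forecaster inferred that the transition state would look like the product and would be late. At such a transition state the new bond should already be fairly short, and the forecaster pictured the breaking bond as stretched but still in contact. The forecaster argued that the methylene group could steady the migrating carbon and should keep the barrier from being higher still.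

Now to the geometry. In the optimised structures the breaking bond starts as C3-C6 at 1.50 Å at the reactant end of the path, and the saddle point has C3-C6 at 2.02 Å at the transition state. The forecast of 2.15 Å for C3-C6 came out 0.13 Å too long, which counts as a hit. The other bond appears as C1-C3 at 1.75 Å, and its end point is C1-C3 at 1.45 Å at the product end of the path. On this distance, the blind forecast of 1.90 Å for C1-C3 at the transition state came out 0.15 Å too long, which counts as a hit.

Lengths are one view of the saddle point, and bond orders are another. A word on definitions: the charges are IAO charges and the bond orders are of Wiberg's kind, in the IAO basis, at B3LYP-D3(BJ)/def2-SVP. By this count C1-C3 stands at 52% of its change in bond order at the transition state, and C3-C6 stands at 64% of its change in bond order. Averaged, on average the two forming and breaking bonds stand at 58% of their change in bond order. The calculation also assigns a synchronicity of 0.89 at the transition state, and the path has a single stage. As to where the saddle point lies along the path, the blind forecast that the transition state would be late does not hold: the saddle point is central.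

That leaves your question about the height. For the convention, what follows is electronic energy at ωB97M-V/def2-TZVP on geometries from B3LYP-D3(BJ)/def2-SVP in the gas phase wherever nothing else is named, with each barrier counted from the minimum at the reactant end of the path. Between its two ends the step shows a reaction energy in electronic energy between the minima at the two ends of the path at ωB97M-V/def2-TZVP//B3LYP-D3(BJ)/def2-SVP in the gas phase that comes to 39.5 kcal/mol. The climb to the saddle point is a barrier in electronic energy above the minimum at the reactant end of the path at ωB97M-V/def2-TZVP//B3LYP-D3(BJ)/def2-SVP in the gas phase that comes to 92.5 kcal/mol. Concerning this energy, the blind forecast of 50.0 kcal/mol for the barrier in electronic energy above the minimum at the reactant end of the path at ωB97M-V/def2-TZVP//B3LYP-D3(BJ)/def2-SVP in the gas phase came out 42.5 kcal/mol too low.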